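`CC(C)(C)O[C:5]1=[C:10](Cl)[C:7](=[O:9])[C:1](=[O:2])[O:8]1>>CC(C)(C)O[C:5]([C:10](Cl)=[C:7]=[O:9])=[O:8].[C-:1]#[O+:2]`

`Fc1ccc([C:5]2=[C:10](Cl)[C:7](=[O:9])[C:1](=[O:2])[O:8]2)cc1>>[O+:2]#[C-:1].Fc1ccc([C:5](=[O:8])[C:10](Cl)=[C:7]=[O:9])cc1`

The two reactions drawn here belong to one class: read from left to right, each is a loss of carbon monoxide from a furan-2,3-dione to an alpha-oxoketene.

What stays the same in the tert-butoxy member and the 4-fluorophenyl member is the core of the molecule and what happens to it. Each starts from a five-membered ring with one oxygen in it, two neighbouring carbonyl groups and a chlorine on the ring double bond. Going round the ring, O8 is joined to C1, which carries O2; C1 is joined to C7, which carries O9; C7 is joined to C10, which carries the chlorine; C10 is double-bonded to C5; and C5 closes the ring back to O8. Two bonds break, O8-C1 and C1-C7, and no atom takes a new partner. C1 leaves the ring with O2 as carbon monoxide. What remains is an open chain. In it C10-C5 drops to a single bond, O8-C5 rises to a double bond and C7-C10 rises to a double bond, which gives the ketene end C10, C7, O9 with the chlorine on C10; in the carbon monoxide, C1-O2 rises to a triple bond.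

The one change is the group on C5: a tert-butoxy group held through its oxygen in the tert-butoxy member, a 4-fluorophenyl group held through a ring carbon in the 4-fluorophenyl member. C5 keeps all three of its neighbours, and it stands next to O8, the atom that parts from C1. The open chain is an ester at C5 in the tert-butoxy member and a ketone at C5 in the 4-fluorophenyl member.

Every barrier below is an electronic energy in the gas phase; which barrier is the lower is said only for gaps over 1.0 kcal/mol; a barrier means, for both members, the height above the reactant at its lowest located minimum; each structure is the one optimised at B3LYP-D3(BJ)/def2-SVP, whatever the level of its energy. At M06-2X/def2-TZVP the barrier is 21.8 kcal/mol for the tert-butoxy member and 34.7 kcal/mol for the 4-fluorophenyl member, a gap of 12.9 kcal/mol with the tert-butoxy member as the lower. For the tert-butoxy member the barrier at ωB97M-V/def2-TZVP is 20.9 kcal/mol, for the 4-fluorophenyl member it is 33.0 kcal/mol; the gap is 12.1 kcal/mol, and the lower barrier is the tert-butoxy member's. Going from M06-2X/def2-TZVP to ωB97M-V/def2-TZVP, the barrier of the tert-butoxy member moves by -0.9 kcal/mol, that of the 4-fluorophenyl member by -1.7 kcal/mol: the gap (the 4-fluorophenyl member's barrier less the tert-butoxy member's) goes from +12.9 kcal/mol to +12.1 kcal/mol and so moves by 0.8 kcal/mol. For the 345 pairs counted in this class, which 238 reactions make up, a single barrier moves by a median of 1.2 kcal/mol, the gap of a pair by a median of 0.2 kcal/mol, signs left aside; eight of ten gaps keep within 0.6 kcal/mol; 196 of the pairs have a gap that is called at M06-2X/def2-TZVP: at ωB97M-V/def2-TZVP the order is kept in 186 of these, turned round in none and too close to call in 10; this pair is among those counted. With a further pair of the class in view, take the gap at M06-2X/def2-TZVP as the estimate of the gap at ωB97M-V/def2-TZVP, usually to within 0.6 kcal/mol; the barriers themselves move at least twice as far: 1.2 kcal/mol in the median against 0.2 kcal/mol; none of these numbers says how accurate either level is. This pair's gap moves by 0.8 kcal/mol, beyond the 0.6 kcal/mol that eight of ten keep; the order of the two holds, with the tert-butoxy member the lower at M06-2X/def2-TZVP as at ωB97M-V/def2-TZVP.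

How often such an estimate holds was counted on some computed cases of the class; for further cases it may hold less often.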